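`[BH3-:7][NH3+:2].C/[N:9]=[CH:1]/C1OCCO1`

Two bonds have to be made, H2-N9 and H7-C1, and two have to be broken, H2-N2 and B7-H7. The whole change, with labels on the reacting atoms, is `[BH3-:7][NH3+:2].C/[N:9]=[CH:1]/C1OCCO1>>[BH2:7][NH2:2].C[NH:9][CH2:1]C1OCCO1`.

What do the structures show? The first partner, `[BH3-:7][NH3+:2]`, carries a formal negative charge on B7 and a formal positive charge on N2. H7 is one of the hydrogens on boron and H2 is one of the hydrogens on nitrogen. The second partner, `C/[N:9]=[CH:1]/C1OCCO1`, has a double bond between C1 and N9. N9 bears a methyl group, and C1 bears a five-membered ring with two oxygen atoms in it. In the products, `[BH2:7][NH2:2]` and `C[NH:9][CH2:1]C1OCCO1`, the former H2 stands on N9 and the former H7 stands on C1, and C1-N9 drops to a single bond. The formal charges on B7 and N2 are gone.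

Three things are open. Do the two hydrogens cross over in one passage or in separate passages? Where on the way does the top of the barrier lie? How high is it?

Two conventions are needed to go on. For the bonds, by bond order is meant the Wiberg bond order in the IAO basis, by charge the IAO charge. For the energies, the level is B3LYP-D3(BJ)/def2-SVP in the gas phase and the energies are given in electronic energy, unless something else is named; a barrier is counted from the complex of the two partners.

How many stages does the passage have? In the calculation, the path runs in one stage.

Do the two new bonds grow side by side, or does one hydrogen arrive while the other waits? Followed from the reactant end to the product end, along the path H2-N9 and H7-C1 change together. And is H2 released by its old nitrogen as it is taken up by the new one? Here too, along the path H2-N9 and H2-N2 change together.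

Where is the top? According to the computed path, the transition state comes at 48% of the stretch of the path in which the bonds change. The thing to look at there is each hydrogen between its two neighbours, H2 between N2 and N9, H7 between B7 and C1: at 48% of the stretch of the path in which the bonds change the electronic energy at B3LYP-D3(BJ)/def2-SVP in the gas phase is 15.6 kcal/mol above the complex of the two partners, with H2-N9 at 1.37 Å (bond order 0.39), H7-C1 at 1.49 Å (0.36), H2-N2 at 1.23 Å (0.52), B7-H7 at 1.37 Å (0.57).

How do the four bonds compare at this point? For the two new ones, H7-C1 and H2-N9 are about equally far along at the transition state. For the two bonds of H7, B7-H7 and H7-C1 are about equally far along at the transition state.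

How high is the top? The path's own value is a barrier in electronic energy above the complex of the two partners at B3LYP-D3(BJ)/def2-SVP in the gas phase that comes to 15.6 kcal/mol. On the same geometries a second treatment yields a barrier in electronic energy above the complex of the two partners at ωB97M-V/def2-TZVP//B3LYP-D3(BJ)/def2-SVP in the gas phase that comes to 20.6 kcal/mol.

What remains is the product end. There the question is where H2 and H7 have come to rest, what is left of their bonds to N2 and B7, and where the energy stands: at 98% of the stretch of the path in which the bonds change the electronic energy at B3LYP-D3(BJ)/def2-SVP in the gas phase is 14.8 kcal/mol below the complex of the two partners, with H2-N9 at 1.02 Å (bond order 0.87), H7-C1 at 1.12 Å (0.86), H2-N2 at 1.98 Å (0.04), B7-H7 at 1.91 Å (0.07).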